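A: The bonds first, on this step: `[Rh+2:5]<-1<-2<-3<-4(<-[c]5([c]4(C)[c]1(C)[c]3(C)[c-]52C)C)(<-[n:1]1c(cc(nc1-c1nccc[cH:4]1)C)COc1c(cc(cc1F)F)F)[O:6]C(=[O:2])C>>[Rh+2:5]<-1<-2<-3<-4<-5(<-[c]6(C)[c-]1(C)[c]4(C)[c]3([c]62C)C)([c:4]1c(nccc1)-c1[n:1]5c(cc(n1)C)COc1c(cc(cc1F)F)F)<-[O:6]=C(C)[OH:2]`. As drawn, Rh5-C4 and H4-O2 form, and C4-H4 breaks.

B: What kind of step is that?

A: In kind, the step is a metalation of an aromatic carbon by rhodium, with the proton passed to a bound carboxylate. Carbon C4 sits in a pyridine ring, next to the link to a pyrimidine ring whose N1 holds the metal.

B: The origin of the energies and structures is OrbMol v2, a neural network potential. What else sits on Rh5?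

A: In the starting complex Rh5 carries pentamethylcyclopentadienyl and acetate. The acetate holds through O6 and leaves O2 free. The pyrimidine ring also carries a methyl group and, beside N1, a trifluorophenoxymethyl group.

B: Does the drawing tell whether C4 already reaches the metal?

A: At the start C4 touches Rh5, a contact that is not drawn.

B: What charge does the complex carry?

A: The complex is a cation with one charge, computed without a counterion.

B: Where does the chelate opening stand?

A: Opening the carboxylate chelate comes before this step and is not in the barrier.

B: How does the metal reach the carbon?

A: Rh5-C4 passes from 2.63 Å in the starting form to 2.23 Å at the top of the barrier and to 2.04 Å in the final form. In the final drawing Rh5, N1, C4 and the two carbons of the link make a five-membered ring.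

B: Does O6 stay on the metal, now that O2 takes the hydrogen?

A: At the top of the barrier Rh5-O6 measures 2.11 Å; it is 2.05 Å in the starting form and 2.18 Å in the final form.

B: And the hydrogen in flight?

A: C4-H4 is 1.09 Å in the starting form and 1.32 Å at the top of the barrier. H4-O2 is 1.33 Å at the top of the barrier and 0.98 Å in the final form. The angle C4-H4-O2 measures 166° at the top of the barrier.

B: What does the frame around the metal do meanwhile?

A: Rh5-N1 moves from 2.13 Å in the starting form to 2.13 Å at the top of the barrier and to 2.11 Å in the final form. The angle N1-Rh5-C4 is 77° at the top of the barrier and 78° in the final form. At the top of the barrier the angle O6-Rh5-C4 comes to 101°.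

B: And the energies?

A: OrbMol v2 approximates ωB97M-V/def2-TZVPD; a small network taught at that level on like steps corrected the electronic energies.

B: Counted how?

A: The measure is gas-phase electronic energy, from the starting form. The path crosses a barrier that comes to 6.8 kcal/mol. The path was traced from one initial conformer. The step ends 8.2 kcal/mol below its start.

B: Anything to keep in mind when reading those two figures?

A: Zero-point energy is missing from the electronic energies, while a hydrogen moves in this step.

B: And where does this step stand in the whole sequence?

A: This is a single step of the cycle, from a complex taken as formed.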